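What does exchanging one group on an alkyne carbon, hydroxymethyl for methylthio, do to the barrier of a five-membered ring closure and to the transition state that goes with it? The partner common to both reactions is `CC[C:7]#[N+:3][N-:4]C`, with C7 and N4 as its reacting ends. Its reaction with the methylthio alkyne is drawn as `CC[C:7]#[N+:3][N-:4]C.CS[C:8]#[C:9]C>>CC[c:7]1[n:3][n:4](C)[c:9](C)[c:8]1SC`, and that with the hydroxymethyl alkyne as `CC[C:7]#[N+:3][N-:4]C.C[C:9]#[C:8]CO>>CC[c:7]1[n:3][n:4](C)[c:9](C)[c:8]1CO`. In each reaction two bonds form, C7-C8 and N4-C9, and the ring drawn in the product has five atoms: C7, N3, N4, C9 and C8. The varied group stands on C8, an atom that gains a bond, and is joined to it through sulfur in one member and through carbon in the other. C9, the neighbouring alkyne carbon, carries a methyl group in both.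

Two questions are open. How high is the barrier in each member? And what happens at C7-C8, on the changed carbon, and at N4-C9, on its neighbour? For the energies, what follows is electronic energy at ωB97M-V/def2-TZVP on geometries from B3LYP-D3(BJ)/def2-SVP in the gas phase, with each barrier counted from the separated molecules, wherever nothing else is named. On that footing, going from the hydroxymethyl member to the methylthio member lowers the barrier in electronic energy above the separated molecules at ωB97M-V/def2-TZVP//B3LYP-D3(BJ)/def2-SVP in the gas phase by 1.7 kcal/mol, from 7.6 kcal/mol to 5.9 kcal/mol.

For the saddle points, charges are IAO charges and bond orders are Wiberg bond orders in the IAO basis, at B3LYP-D3(BJ)/def2-SVP. The bond on the carbon that carries the group is the place to begin: C7-C8 at the transition state of the hydroxymethyl member, 2.35 Å, is shorter than that bond at the transition state of the methylthio member, 2.39 Å. At the other new bond, N4-C9 at the transition state of the methylthio member, 2.39 Å, is shorter than that bond at the transition state of the hydroxymethyl member, 2.43 Å. How evenly do the two bonds form within each member? In the calculation, C7-C8 and N4-C9 are about equally far along at the transition state of the hydroxymethyl member, and C7-C8 and N4-C9 are about equally far along at the transition state of the methylthio member. As for the position on the path, the transition state is early in both members.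

The charge on the changed atom comes next: the charge on C8 at the transition state of the hydroxymethyl member, -0.12 e, is more positive than that at the transition state of the methylthio member, -0.27 e. At the remaining reacting atoms, the two members are about the same in the charge on C7, the charge on N4 and the charge on C9, all at the transition state.

Where does the step end? The methylthio alkyne gives `CCc1nn(C)c(C)c1SC`, with a reaction energy for the methylthio member of -113.6 kcal/mol in electronic energy between the separate, relaxed molecules of the two sides at ωB97M-V/def2-TZVP//B3LYP-D3(BJ)/def2-SVP in the gas phase. The hydroxymethyl alkyne gives `CCc1nn(C)c(C)c1CO`, with a reaction energy for the hydroxymethyl member of -112.6 kcal/mol in electronic energy between the separate, relaxed molecules of the two sides at ωB97M-V/def2-TZVP//B3LYP-D3(BJ)/def2-SVP in the gas phase.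

One further pair of barriers comes from the method used for the geometries: the barrier in electronic energy above the separated molecules at B3LYP-D3(BJ)/def2-SVP in the gas phase for the methylthio member, 2.5 kcal/mol, is lower than that for the hydroxymethyl member, 4.3 kcal/mol.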